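In the step `N[C:2](=O)[O:9]C[CH:4]=[CH2:8]>>N[C:2](=O)[CH2:8][CH:4]1C[O:9]1`, C2 bears an amino group, a carbonyl oxygen and O9, and the methylene on O9 bears the vinyl group of C4 and C8. A carbon-carbon bond forms, a carbon-oxygen bond forms, a carbon-oxygen bond breaks and a carbon-carbon double bond becomes a single bond: this pattern the step shares with the other members of its class, steps that start from one molecule, all from a public data set, all recomputed at one level. Of a structure only the changing bonds, and which of them have an atom in common, decide on membership; 10 non-hydrogen atoms is the largest member's size. The reactant `[CH2:8]=[CH:4]C[O:9][C:2](N)=O` is allyl carbamate, a primary carbamate whose ester oxygen O9 carries an allyl chain. C4 is the inner alkene carbon, with one hydrogen, and C8 is the terminal alkene carbon, with two hydrogens. Two pairs of neighbouring atoms react, C2 with O9 and C4 with C8. C2-O9 breaks. C2-C8 forms between the carbonyl carbon and the alkene terminus. C4-O9 forms between the inner alkene carbon and the ester oxygen. C4-C8 drops to a single bond. In the transition state the reacting atoms form a ring of four atoms, C2, O9, C4 and C8 in that sequence. The product `N[C:2](=O)[CH2:8][CH:4]1C[O:9]1` is a primary amide with a new oxirane, a three-membered ring of C4, O9 and the methylene carbon that O9 already held. C8 is now a methylene bonded to C2 and C4, C2 is the amide carbonyl carbon, and C4 bears one hydrogen and that side chain. Measured from the minimum at the reactant end of the path, the two barriers share one level, B3LYP-D3(BJ)/def2-SVP in the gas phase, which also gave geometries and harmonic frequencies; in this class one molecule passes through the saddle point. A barrier with zero-point energy is the electronic barrier plus the change in the energy that vibrations retain at absolute zero. -1.4 kcal/mol: that is the correction of this step, whose barrier is 77.4 kcal/mol in electronic energy and 76.0 kcal/mol with zero-point energy. -2.5 kcal/mol is the median correction over 120 of the class's steps, and -3.4 kcal/mol to -1.7 kcal/mol holds four in five of them; the step told here lies over that range. With 2.5 kcal/mol taken off, the electronic barrier met the barrier with zero-point energy within 0.9 kcal/mol in at least four of five counted steps; the same serves for a further step of the class. Here: 74.9 kcal/mol with the median correction, 76.0 kcal/mol by the calculation: 1.1 kcal/mol apart, outside the margin.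

How often such an estimate holds was counted on some computed cases of the class; for further cases it may hold less often.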